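`CCOC(=O)C[C@:2]1([F:7])[N:3]=[N:4]1`

Diazirine step, notes for later. C2 is the reacting carbon. It carries F7 and a methylene group, and that methylene links it to the ethyl ester group. C2 also closes a three-membered ring with N3 and N4, and N3 and N4 are joined by a double bond. The fluorine is bonded directly to the reacting carbon, while the ester group has the methylene between itself and C2.

The step as drawn: `CCOC(=O)C[C@:2]1([F:7])[N:3]=[N:4]1>>CCOC(=O)C[C:2][F:7].[N:3]#[N:4]`

As drawn, from left to right, this step is a loss of dinitrogen from a diazirine to a carbene.

Reading the drawing: C2-N3 breaks, C2-N4 breaks, and the ring is lost. N3-N4 is drawn as a triple bond on the right, and C2 keeps F7 and the methylene.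

The saddle point and the minima on both sides were optimised at B3LYP-D3(BJ)/def2-SVP in the gas phase, and every other level here is a single point on those structures. Open questions for this one saddle point: how high is the barrier, what does each other level do to that number, and where do the separated products end up? Energies are given in electronic energy at B3LYP-D3(BJ)/def2-SVP in the gas phase and a barrier is counted from the reactant at its lowest located minimum, unless something else is named.

Shifts come first. Start with the level that keeps the functional of the geometry and swaps the basis set. From B3LYP-D3(BJ)/def2-SVP to B3LYP-D3(BJ)/6-31G(d)//B3LYP-D3(BJ)/def2-SVP the barrier, counted from the reactant at its lowest located minimum, falls by 2.7 kcal/mol; both barriers are in electronic energy in the gas phase. Next is a pair of levels that share one functional and differ in basis set. From B3LYP-D3(BJ)/def2-SVP to ωB97X-D/def2-SVP//B3LYP-D3(BJ)/def2-SVP the barrier, counted from the reactant at its lowest located minimum, rises by 7.0 kcal/mol; both barriers are in electronic energy in the gas phase. From B3LYP-D3(BJ)/def2-SVP to ωB97X-D/def2-TZVP//B3LYP-D3(BJ)/def2-SVP the barrier, counted from the reactant at its lowest located minimum, rises by 2.5 kcal/mol; both barriers are in electronic energy in the gas phase. Two levels remain. From B3LYP-D3(BJ)/def2-SVP to M06-2X/def2-TZVP//B3LYP-D3(BJ)/def2-SVP the barrier, counted from the reactant at its lowest located minimum, rises by 3.2 kcal/mol; both barriers are in electronic energy in the gas phase. From B3LYP-D3(BJ)/def2-SVP to ωB97M-V/def2-TZVP//B3LYP-D3(BJ)/def2-SVP the barrier, counted from the reactant at its lowest located minimum, rises by 1.2 kcal/mol; both barriers are in electronic energy in the gas phase.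

Now the barriers themselves, in the same sequence. Opening the ring and releasing dinitrogen costs a 35.8 kcal/mol barrier at B3LYP-D3(BJ)/def2-SVP in the gas phase, in electronic energy, above the reactant at its lowest located minimum. The level with the swapped basis set gives a 33.1 kcal/mol barrier at B3LYP-D3(BJ)/6-31G(d)//B3LYP-D3(BJ)/def2-SVP in the gas phase, in electronic energy, above the reactant at its lowest located minimum. The pair comes out as a 42.8 kcal/mol barrier at ωB97X-D/def2-SVP//B3LYP-D3(BJ)/def2-SVP in the gas phase, in electronic energy, above the reactant at its lowest located minimum and a 38.3 kcal/mol barrier at ωB97X-D/def2-TZVP//B3LYP-D3(BJ)/def2-SVP in the gas phase, in electronic energy, above the reactant at its lowest located minimum. The remaining two levels give a 39.0 kcal/mol barrier at M06-2X/def2-TZVP//B3LYP-D3(BJ)/def2-SVP in the gas phase, in electronic energy, above the reactant at its lowest located minimum and a 37.0 kcal/mol barrier at ωB97M-V/def2-TZVP//B3LYP-D3(BJ)/def2-SVP in the gas phase, in electronic energy, above the reactant at its lowest located minimum.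

Now the other end of the path, the carbene `CCOC(=O)C[C]F` with `N#N`. For these two products the calculation has a reaction energy of 14.0 kcal/mol at B3LYP-D3(BJ)/def2-SVP in the gas phase, in electronic energy, between the separate, relaxed molecules of the two sides. The level with the swapped basis set has a reaction energy of 13.5 kcal/mol at B3LYP-D3(BJ)/6-31G(d)//B3LYP-D3(BJ)/def2-SVP in the gas phase, in electronic energy, between the separate, relaxed molecules of the two sides. For the pair there is a reaction energy of 16.9 kcal/mol at ωB97X-D/def2-SVP//B3LYP-D3(BJ)/def2-SVP in the gas phase, in electronic energy, between the separate, relaxed molecules of the two sides and a reaction energy of 9.9 kcal/mol at ωB97X-D/def2-TZVP//B3LYP-D3(BJ)/def2-SVP in the gas phase, in electronic energy, between the separate, relaxed molecules of the two sides. The remaining two levels have a reaction energy of 10.1 kcal/mol at M06-2X/def2-TZVP//B3LYP-D3(BJ)/def2-SVP in the gas phase, in electronic energy, between the separate, relaxed molecules of the two sides and a reaction energy of 7.3 kcal/mol at ωB97M-V/def2-TZVP//B3LYP-D3(BJ)/def2-SVP in the gas phase, in electronic energy, between the separate, relaxed molecules of the two sides.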